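Notes to self: ammonia borane plus butanal, starting at the reacting atoms. In `[BH3-:4][NH3+:9]` boron is B4 and nitrogen is N9, bonded to each other, with a formal minus charge on B4 and a formal plus charge on N9. There are no carbon groups on either atom. B4 carries three hydrogens, of which H4 is the one that moves; N9 also carries three, of which H9 is the one that moves. The other four hydrogens stay where they are. In `CCC[CH:6]=[O:7]` the carbonyl carbon is C6 and its oxygen is O7. C6 bears one hydrogen and an unbranched propyl chain, and O7 is bonded to C6 alone. The chain has three carbons, and none of its bonds changes.

All of this happens in one step, between the two molecules. H4 goes from boron to the carbonyl carbon: B4-H4 breaks and H4-C6 forms. H9 goes from nitrogen to the carbonyl oxygen: H9-N9 breaks and H9-O7 forms. In the same step C6-O7 drops to a single bond.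

Now the products. The boron and nitrogen end up in `[BH2:4][NH2:9]`, aminoborane, where B4 and N9 are still bonded to each other and each keeps two hydrogens. This molecule is drawn with no formal charges. The carbon chain ends up in `CCC[CH2:6][OH:7]`, butanol. C6 is now a methylene carbon, holding its original hydrogen, the former H4 and the propyl chain, which comes through as drawn. O7 is now the oxygen of a hydroxyl group, bonded to C6 and the former H9.

43 reactions that we have computed ourselves make up a card of this reaction's class: each, as drawn, a transfer of two hydrogens from an amine borane to a carbonyl group, each with a path that joins its two ends; all of them pair ammonia borane or an amine borane with an aliphatic aldehyde. A barrier counts from the separated molecules; all energies are electronic, at ωB97M-V/def2-TZVP//B3LYP-D3(BJ)/def2-SVP in the gas phase. On the card the middle eight tenths of the barriers run from 0.8 kcal/mol to 5.4 kcal/mol, around a median of 2.9 kcal/mol. As an estimate for a member left out, the median of the others has a mean absolute error of 1.8 kcal/mol; for 65% of the members it lies within two kcal/mol. The card's estimate for this reaction, made without it, comes to 2.9 kcal/mol. The calculation gives a barrier of 5.0 kcal/mol. That lies inside the span of the card's middle eight tenths. The estimate missed by 2.1 kcal/mol, too low; that is about as large as the card's mean error of 1.8 kcal/mol. At the saddle point, H9-O7: between 1.33 Å and 1.41 Å in eight of ten of the card's reactions, 1.38 Å by the card's estimate, 1.33 Å in the calculation; H4-C6: between 1.36 Å and 1.42 Å in eight of ten of the card's reactions, 1.39 Å by the card's estimate, 1.42 Å in the calculation; H9-N9: between 1.13 Å and 1.16 Å in eight of ten of the card's reactions, 1.14 Å by the card's estimate, 1.16 Å in the calculation; B4-H4: between 1.35 Å and 1.38 Å in eight of ten of the card's reactions, 1.37 Å by the card's estimate, 1.36 Å in the calculation. By how far its bonds have changed, this is an early transition state.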